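Two bonds have to form in `Fc1ccccc1[C:6]#[N+:2][S-:5].COC[C:1]#[CH:9]>>COC[c:1]1[s:5][n:2][c:6](-c2ccccc2F)[cH:9]1`, C6-C9 and S5-C1, and none is drawn as breaking. The product carries a five-membered ring in which sulfur is bonded to nitrogen. As drawn, from left to right, this step is a 1,3-dipolar cycloaddition of a nitrile sulfide to an alkyne.

What has to be known before anyone quotes a barrier for this step? Which kind of energy is meant, and from which starting point is the climb counted? Does the number stay put when the vibrations enter, or when the standard state is changed? The level is ωB97M-V/def2-TZVP//B3LYP-D3(BJ)/def2-SVP in the gas phase and the energies are given in electronic energy, unless something else is named; a barrier is counted from the separated molecules. The saddle point carries a 9.1 kcal/mol barrier in electronic energy above the separated molecules at ωB97M-V/def2-TZVP//B3LYP-D3(BJ)/def2-SVP in the gas phase.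

A sceptic asks next what a bare electronic figure leaves out. Zero-point energy is the first term to add, and with it the step has a 9.6 kcal/mol barrier in electronic energy with zero-point energy above the separated molecules at ωB97M-V/def2-TZVP//B3LYP-D3(BJ)/def2-SVP in the gas phase. The enthalpy comes next, and the calculation arrives at a 9.4 kcal/mol barrier in enthalpy above the separated molecules at ωB97M-V/def2-TZVP//B3LYP-D3(BJ)/def2-SVP in the gas phase. Free energy is the third kind to test, and here the step has a 21.6 kcal/mol barrier in free energy (harmonic, 1 atm) above the separated molecules at ωB97M-V/def2-TZVP//B3LYP-D3(BJ)/def2-SVP in the gas phase.

A free-energy figure depends on how soft vibrations are handled, so that treatment needs stating. The treatment of low modes after Grimme gives each vibration an entropy between that of a harmonic oscillator and that of a free rotor, closer to the rotor the softer the vibration, while zero-point energy and enthalpy stay harmonic. With that treatment in place, the step has a 22.8 kcal/mol barrier in free energy (low modes after Grimme, 1 atm) above the separated molecules at ωB97M-V/def2-TZVP//B3LYP-D3(BJ)/def2-SVP in the gas phase. The standard state is the last thing to vary. The harmonic treatment then has a 19.7 kcal/mol barrier in free energy (harmonic, 1 M) above the separated molecules at ωB97M-V/def2-TZVP//B3LYP-D3(BJ)/def2-SVP in the gas phase, and the Grimme treatment has a 20.9 kcal/mol barrier in free energy (low modes after Grimme, 1 M) above the separated molecules at ωB97M-V/def2-TZVP//B3LYP-D3(BJ)/def2-SVP in the gas phase.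

Every figure so far starts from the separated molecules. What happens to the count if it starts from the complex that the two partners form? From there the saddle point carries a 16.3 kcal/mol barrier in electronic energy above the complex of the two partners at ωB97M-V/def2-TZVP//B3LYP-D3(BJ)/def2-SVP in the gas phase. Beside it stands a 17.0 kcal/mol barrier in free energy (low modes after Grimme, 1 atm) above the complex of the two partners at ωB97M-V/def2-TZVP//B3LYP-D3(BJ)/def2-SVP in the gas phase. How far apart do the two zeros lie? Counted from the complex of the two partners the barrier in electronic energy at B3LYP-D3(BJ)/def2-SVP in the gas phase is 9.7 kcal/mol higher than counted from the separated molecules. One caution: in a basis of this size each partner borrows the other's basis functions once the two are close, which lowers the complex and the transition state by a few kcal/mol against the separated molecules (basis-set superposition).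

Where does the step lead? The step shows a reaction energy in electronic energy between the minima at the two ends of the path at ωB97M-V/def2-TZVP//B3LYP-D3(BJ)/def2-SVP in the gas phase that comes to -78.7 kcal/mol. The path shows a reaction energy in electronic energy between the minima at the two ends of the path at B3LYP-D3(BJ)/def2-SVP in the gas phase that comes to -69.4 kcal/mol.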